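`C[Si](C)(C)Cc1ccc[n:4][c:1]1[N:6]=[N+:8]=[N-:7]>>C[Si](C)(C)Cc1ccc[n:4]2[c:1]1[n:6][n:8][n:7]2`

`c1cc(C2OCCO2)[c:1]([N:6]=[N+:8]=[N-:7])[n:4]c1>>c1cc(C2OCCO2)[c:1]2[n:6][n:8][n:7][n:4]2c1`

The pair shown is made of two reactions of a single class: each time, from left to right as drawn, an azide-tetrazole ring closure.

The one change between the two structures is the group on the pyridine ring: the (trimethylsilyl)methyl member carries there a methylene carbon bearing a trimethylsilyl group, and the 1,3-dioxolan-2-yl member a five-membered ring with two oxygen atoms, attached through the carbon between them. On the left-hand side of each reaction stands a pyridine with an azide on C1, the ring carbon bonded to the ring nitrogen N4; the azide chain runs N6, N8, N7, and N8 and N7 bear opposite formal charges. On the right-hand side stands a fused bicyclic tetrazole with no formal charges. In both members the right-hand side has one bond that the left-hand side lacks, N4-N7, and no link between two atoms is gone. C1-N6 gains double-bond character. The product has a five-membered ring of four nitrogen atoms and one carbon, fused to the six-membered ring. On each side the changed group stands on the ring carbon bonded to C1, next to an atom whose bonds change, with C1 lying between that carbon and N4.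

What is compared throughout is the electronic reaction energy at B3LYP-D3(BJ)/def2-SVP; structures are not part of the comparison: reactants and products are the gas-phase ones in both media; a difference of 1.0 kcal/mol or less is too close to call; above that, the lower reaction energy is the more negative or less positive one; a reaction energy is, for both members, the difference between the reactant and the product, each at its lowest located minimum, left-hand side subtracted from right-hand side.

Taken in the gas phase, the reaction energy is -0.9 kcal/mol in the (trimethylsilyl)methyl member's case and -0.5 kcal/mol in the 1,3-dioxolan-2-yl member's: too close to call, the difference being 0.4 kcal/mol.

In a conductor-like polarizable continuum model of acetonitrile the reaction energy of the (trimethylsilyl)methyl member is -6.2 kcal/mol and that of the 1,3-dioxolan-2-yl member -5.0 kcal/mol; the difference comes to 1.2 kcal/mol, and the lower value belongs to the (trimethylsilyl)methyl member.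

The difference, the 1,3-dioxolan-2-yl member's reaction energy less the (trimethylsilyl)methyl member's, is itself a reaction energy: that of a formal exchange, the 1,3-dioxolan-2-yl member's reaction run forwards and the (trimethylsilyl)methyl member's run backwards.

From the gas phase to the conductor-like model of acetonitrile, -5.3 kcal/mol is the shift of the (trimethylsilyl)methyl member's reaction energy and -4.5 kcal/mol that of the 1,3-dioxolan-2-yl member's; the difference was +0.4 kcal/mol and becomes +1.2 kcal/mol: a change of 0.8 kcal/mol.

For this class the count runs over 217 pairs, which draw on 176 reactions: signs aside, the median is 5.8 kcal/mol for a reaction energy's shift and 0.4 kcal/mol for a difference's change, and 0.7 kcal/mol bounds the change in eight pairs out of ten; 57 pairs can be ranked in the gas phase, and in the conductor-like model of acetonitrile the ranking is unchanged in 43, reversed in none and lost, as too close, in 14; the pairs counted for the class include this pair.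

On a further pair from this class, the difference in the conductor-like model of acetonitrile can be put equal to the one in the gas phase, a rule that is off by 0.7 kcal/mol or less eight times out of ten; the lower member stays the lower in 43 of 57 pairs that can be ranked; for a single reaction energy the median shift is 5.8 kcal/mol: at least twice a difference's 0.4 kcal/mol; the counts compare one setting with the other and give no verdict on the continuum model.

The rule, applied to this pair, misses by 0.8 kcal/mol, outside the 0.7 kcal/mol allowed; the call is too close in the gas phase; in the conductor-like model of acetonitrile the lower reaction energy belongs to the (trimethylsilyl)methyl member.

How often such an estimate holds was counted on some computed cases of the class; for further cases it may hold less often.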